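Let us begin where the forecaster began. It could see the structures, the bonds that change, the level and the medium, and the calculation's numbers stayed hidden from it. We put the same thing on the board, the step as drawn: `C[C@:8]1(C2CCC2)[CH:4]=[CH:6][CH2:5][S:2]1(=O)=O>>C/[C:8](C1CCC1)=[CH:4]\[CH:6]=[CH2:5].O=[S:2]=O`.

As drawn, from left to right, this step is a cheletropic loss of sulfur dioxide from a 3-sulfolene to a diene.

Let us take the drawing slowly. The reactant holds a five-membered ring. Going round it we meet S2, C8, C4, C6 and C5, and S2 carries two oxygens. C8 bears a methyl group and a cyclobutyl group, C5 is a plain methylene, and C4 and C6 share the ring's double bond. On the way to the products C8-S2 and C5-S2 both break, and sulfur dioxide leaves. C8-C4 rises to a double bond, C6-C5 rises to a double bond, and C4-C6 drops to a single bond.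

What would somebody make of this with the structures alone? From the drawing one would expect the two breaking bonds to differ. The forecaster argued that the bond to the fully substituted C8 should be the weaker one. It reasoned that the methyl and cyclobutyl groups should stabilise radical or allylic character developing at C8. C8-S2 would then stretch considerably farther than C5-S2. The forecaster guessed a length for each bond on those lines. It also judged that the substitution at C8 should trim the barrier somewhat. The forecaster pictured both bonds as partly stretched and the diene as partly formed; it concluded that the transition state would be central.

Now we open the calculation and take the geometry. The reactant end of the path has a C8-S2 distance of 1.89 Å at the reactant end of the path and a C5-S2 distance of 1.84 Å. Between the two ends the calculation locates a saddle point with a single imaginary frequency of 309i cm-1. On the substituted side this structure has a C8-S2 distance of 2.45 Å at the transition state. The forecast of 2.55 Å for C8-S2 is 0.10 Å longer than the calculated value and counts as a hit. On the methylene side we find a C5-S2 distance of 2.28 Å. The forecast of 2.30 Å for C5-S2 is 0.02 Å longer than the calculated value and counts as a hit. We can write the pair side by side: C5-S2 at the transition state, 2.28 Å, is shorter than C8-S2, 2.45 Å.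

What does the motion across the saddle look like? C8-S2 makes up 30% of the stretching of the two breaking bonds in the imaginary mode, and C5-S2 makes up 70% of the stretching of the two breaking bonds in the imaginary mode.

A word on terms before we go on: by bond order is meant the Wiberg bond order in the IAO basis, by charge the IAO charge, at B3LYP-D3(BJ)/def2-SVP. For the two bonds on their way out, the bond order of C8-S2 at the transition state, 0.27, is smaller than that of C5-S2, 0.37. Around the carbon chain the saddle point has a bond order of 1.34 for C8-C4 at the transition state, a bond order of 1.36 for C6-C5 and a bond order of 1.51 for C4-C6. We look at the sulfur as well, comparing the atom with itself: the reactant end of the path has 1.87 e on S2 at the reactant end of the path, and the saddle point has 1.47 e on S2 at the transition state.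

How far along the path does this structure stand? Taking the breaking bonds one at a time, C8-S2 has made 65% of its change in bond order, and C5-S2 has made 52% of its change in bond order. On average the two breaking bonds stand at 59% of their change in bond order. The blind forecast that the transition state would be central holds: the transition state is central.

That leaves the energy, and we fix the convention on the board. The level is ωB97M-V/def2-TZVP//B3LYP-D3(BJ)/def2-SVP in the gas phase and the energies are given in enthalpy, unless something else is named; a barrier is counted from the minimum at the reactant end of the path. For the step from end to end we write down a reaction energy in enthalpy between the minima at the two ends of the path at ωB97M-V/def2-TZVP//B3LYP-D3(BJ)/def2-SVP in the gas phase that comes to 10.1 kcal/mol.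

Now the height of the saddle point: with the saddle point and the minima on both sides kept as optimised at B3LYP-D3(BJ)/def2-SVP, the barrier in enthalpy above the minimum at the reactant end of the path in the gas phase comes to 18.2 kcal/mol at B3LYP-D3(BJ)/def2-SVP, 29.4 kcal/mol at M06-2X/def2-TZVP, 29.3 kcal/mol at PBE0-D3(BJ)/def2-TZVP, 30.9 kcal/mol at ωB97X-D/def2-TZVP and 31.8 kcal/mol at ωB97M-V/def2-TZVP. The blind forecast of 31.0 kcal/mol for the barrier in enthalpy above the minimum at the reactant end of the path at ωB97M-V/def2-TZVP//B3LYP-D3(BJ)/def2-SVP in the gas phase lies 0.8 kcal/mol under the calculated value and counts as a hit.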